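`C/[N+:4]([CH2-:8])=[CH:5]\C#N.C[C:1](C#N)=[CH2:6]`

A: To make C5-C1 and C8-C6 in `C/[N+:4]([CH2-:8])=[CH:5]\C#N.C[C:1](C#N)=[CH2:6]>>C[N:4]1[CH2:8][CH2:6][C@@:1](C)(C#N)[C@H:5]1C#N`, which bonds have to be broken, and what stands on each side of the step?

B: The step drawn here, read from left to right, is a 1,3-dipolar cycloaddition of an azomethine ylide to an alkene. Start with the left side. One molecule, `[CH2-:8]/[N+:4](C)=[CH:5]/C#N`, is the dipole: N4 has a formal plus charge and a methyl group, C8 is a methylene end with a formal minus charge, and C5, joined to N4 by a double bond, bears one hydrogen and a cyano group. The other molecule, `[CH2:6]=[C:1](C)C#N`, is the alkene: C6 is its methylene end, and C1, at the other end of the double bond, bears a methyl group and a cyano group. Two bonds form: C5-C1 is a new bond between the dipole and the alkene, and C8-C6 is a new bond between them as well. In the drawing no atom parts from a partner, and no bond breaks outright. The C1-C6 double bond drops to a single bond, and the carbon-nitrogen double bond of the dipole is drawn single on the product side. The formal charges on N4 and C8 are gone there. The right side is one molecule, `C[N:4]1[CH2:8][CH2:6][C@@:1](C)(C#N)[C@H:5]1C#N`, a five-membered ring of one nitrogen and four carbons. C1 and C5 are neighbours in it, each with its cyano group, and both are stereocentres as drawn.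

The class is one in which two molecules become one; both reaction energies are taken between the separate, relaxed molecules of the two sides, the reactant side's energy being taken off the product side's; the geometries, the harmonic frequencies and the energies all come from one level, B3LYP-D3(BJ)/def2-SVP in the gas phase; 298.15 K, every species an ideal gas at 1 atm. This step has an electronic reaction energy of -52.5 kcal/mol; in free energy it stands at -34.0 kcal/mol: a correction of +18.5 kcal/mol. Two molecules end as one, so free motion has turned into vibration: the entropy term alone comes to +14.8 kcal/mol; zero-point energy and thermal enthalpy make up the other +3.7 kcal/mol of the correction. Across all classes, over 22,021 computed steps in which two molecules become one (none larger than 28 non-hydrogen atoms), the median correction is +18.1 kcal/mol, four in five from +16.1 kcal/mol to +19.7 kcal/mol; without a class to go by, the estimate is the electronic reaction energy plus 18.1 kcal/mol, give or take 2.0 kcal/mol. That count is mostly of cycloadditions, though, and a whole class of any kind can lie outside its margin, often at about 15 kcal/mol. In this class by itself 449 steps are counted: a median correction of +18.7 kcal/mol, with four in five from +17.6 kcal/mol to +19.7 kcal/mol; this step lies inside that range. The reaction energy in free energy of a further step of this class is estimated by its electronic reaction energy plus 18.7 kcal/mol, the margin being 1.1 kcal/mol, as far as that range reaches from the median; neither margin says how accurate a reaction energy is at this level: each measures the spread of the correction. On this step, by the count of molecules alone, -52.5 kcal/mol plus 18.1 kcal/mol gives -34.4 kcal/mol, 0.4 kcal/mol from the computed -34.0 kcal/mol: inside the count's margin of 2.0 kcal/mol. By the class's rule the estimate is -52.5 kcal/mol plus 18.7 kcal/mol, or -33.8 kcal/mol: a gap of 0.2 kcal/mol to the computed -34.0 kcal/mol, inside that rule's margin of 1.1 kcal/mol; the nearer estimate is the class's. With the geometries unchanged, a better level, ωB97M-V/def2-TZVP, gives this step an electronic reaction energy of -60.9 kcal/mol.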